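Here is today's step, so read it with me: `C(C)(N1[C@@H](c2cc(Cl)c(cc2)Cl)[C@@H](C(=N1)C)[c:2]1[cH:9][c:6](c(OC)c(OC)c1)OC)=O.[CH3:4]>>O(C)C1[C:6]([C@H:9]([CH3:4])[C:2](=CC=1OC)[C@H]1[C@@H](N(C(C)=O)N=C1C)c1ccc(c(c1)Cl)Cl)OC`. The forecaster thought of C9 turning tetrahedral as the methyl radical bonded to it. It reasoned that the new carbon-carbon sigma bond should outweigh the lost aromatic stabilisation. That would make the step release energy, and the saddle point should then come early with a long forming bond.

What would the radical in the ring look like? The forecaster pictured the unpaired electron spread over C2, C6 and the ring carbon para to C9. It reasoned that two of these positions would have oxygen donors and that the third would have an alkyl group. The forecaster judged that this would give the adduct modest stabilisation beyond the parent cyclohexadienyl radical.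

And what might work against the addition? The forecaster assumed a slightly unfavourable polar mismatch between a weakly nucleophilic methyl radical and an electron-rich ring. It reasoned that the flanking substituents and the out-of-plane methoxy groups might impose a small penalty at C9. Dispersion contact between the incoming radical and the large substrate might lower the saddle point a little in the gas phase.

What did all that add up to for the forecaster? The forecaster concluded that the stabilised adduct and the dispersion contact would roughly offset the polar mismatch and the penalty. It expected a barrier close to that of methyl addition to benzene, and it expected a well-stretched forming bond for an early addition.

The change drawn is an addition of a small carbon radical to a ring carbon of a six-membered aromatic ring.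

Now to the calculation: counting starts at the separate molecules, with gas-phase electronic energy. A neural network potential named OrbMol v2 gave both geometries and energies.

How high is the climb? The calculation returns a barrier of 8.1 kcal/mol. The blind forecast of 8.0 kcal/mol for the barrier ended up 0.1 kcal/mol too low. The barrier comes from a single initial conformer.

And what energy goes with the whole step? You can write down a reaction energy of -15.3 kcal/mol between the isolated, relaxed molecules of the two sides.

Now look at the ring around the attacked carbon. On one side you have a C6-C9 separation of 1.39 Å at the path's start, a C6-C9 distance of 1.42 Å in the transition structure and a C6-C9 distance of 1.50 Å at the path's end. On the other side you have C9-C2 of length 1.39 Å at the path's reactant end, a C9-C2 distance of 1.41 Å in the transition structure and a C9-C2 distance of 1.50 Å at the end of the path.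

What about the bond between C9 and the methyl carbon C4? You find C9-C4 at 1.55 Å in the path's last minimum. Beside it stands a C9-C4 distance of 2.14 Å in the transition state. The guess of 2.28 Å for C9-C4 was 0.14 Å too long. The potential was trained to match ωB97M-V in def2-TZVPD. The energy of the separated reactants was raised by four tenths of a kcal/mol, to match DFT on related steps.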